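`C=CC[N:1]=[N+:6]=[N-:3].C/[CH:5]=[CH:9]\[N+](=O)[O-]>>C=CC[N:1]1[N:6]=[N:3][C@@H:5](C)[C@H:9]1[N+](=O)[O-]`

`CC[N:1]=[N+:6]=[N-:3].C/[CH:5]=[CH:9]\[N+](=O)[O-]>>CC[N:1]1[N:6]=[N:3][C@@H:5](C)[C@H:9]1[N+](=O)[O-]`

Read from left to right, both reactions drawn here are of one class: each is a 1,3-dipolar cycloaddition of an azide to an alkene.

The single change between the two structures is the group on N1 of the azide: an allyl group in the allyl member, an ethyl group in the ethyl member. N1 gains a bond in both reactions, so the changed group sits directly on a reacting atom. Each azide is a chain of three nitrogen atoms, N1, N6 and N3, with a formal positive charge on N6 and a formal negative charge on N3. The allyl group is a methylene joined to N1 and carrying a terminal carbon-carbon double bond; the ethyl group is saturated. The partner is the same in both members: an alkene bearing a methyl group on C5 and a nitro group on C9, these two groups drawn cis across the double bond between C5 and C9. Two bonds form, N1-C9 and N3-C5, and no bond breaks outright. C9-C5 drops to a single bond, and so does N1-N6. Each product is a triazoline, a five-membered ring of N1, N6, N3, C5 and C9 with a double bond between N6 and N3. Its N1 keeps the group of the azide, C5 the methyl group and C9 the nitro group; the terminal double bond of the allyl group stands unchanged in the allyl member's product.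

The zero of both barriers is the separated molecules; two barriers that lie 1.0 kcal/mol or less apart count as too close to call; the geometries come from B3LYP-D3(BJ)/def2-SVP for both levels; the barriers are given in electronic energy, in the gas phase. At B3LYP/def2-SVP one finds a barrier of 20.8 kcal/mol for the allyl member and of 18.7 kcal/mol for the ethyl member: the two lie 2.1 kcal/mol apart, and the ethyl member has the lower barrier. At B3LYP-D3(BJ)/def2-SVP, the allyl member has a barrier of 12.0 kcal/mol and the ethyl member one of 10.8 kcal/mol, a gap of 1.2 kcal/mol with the ethyl member as the lower. Between B3LYP/def2-SVP and B3LYP-D3(BJ)/def2-SVP the two barriers move by -8.8 kcal/mol (the allyl member) and -7.9 kcal/mol (the ethyl member); taken as the ethyl member's barrier less the allyl member's, the gap is -2.1 kcal/mol at B3LYP/def2-SVP and -1.2 kcal/mol at B3LYP-D3(BJ)/def2-SVP, a move of 0.9 kcal/mol. Among 490 counted pairs that 505 reactions of the class form, a single barrier moves by a median of 7.5 kcal/mol, the gap of a pair by a median of 0.6 kcal/mol, signs left aside; eight of ten gaps stay within 1.3 kcal/mol; of the 267 pairs whose gap is called at B3LYP/def2-SVP, the order at B3LYP-D3(BJ)/def2-SVP is the same in 218, the reverse in 1 and too close to call in 48; this pair is one of those counted. Where a further pair of the class comes in, carry the gap over from B3LYP/def2-SVP to B3LYP-D3(BJ)/def2-SVP unchanged and allow 1.3 kcal/mol, which covers eight cases of ten; a single barrier is another matter: its median move, 7.5 kcal/mol, is at least twice the gap's, 0.6 kcal/mol; the 1.3 kcal/mol comes from the spread of the gaps' moves and says nothing of the error of either level. Here the gap moves by 0.9 kcal/mol, which is within the allowance of 1.3 kcal/mol; and the order stands: the lower barrier is the ethyl member's at B3LYP/def2-SVP and at B3LYP-D3(BJ)/def2-SVP.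

How often such an estimate holds was counted on some computed cases of the class; for further cases it may hold less often.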